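Look at the drawing with me, and begin with what sits at the reacting atoms: `CCC[C:1]#[N+:7][N-:5][C:6](c1ccccc1)=[O:8]>>CCC[c:1]1[n:7][n:5][c:6](-c2ccccc2)[o:8]1`. As drawn, from left to right, this step is a ring closure of an N-acyl nitrile imine to a 1,3,4-oxadiazole. On the left you have an open chain. C1 carries a propyl group and is triply bonded to N7, which bears a formal positive charge. N7 is joined to N5, which bears a formal negative charge. N5 is attached to C6, a carbonyl carbon that holds a phenyl group and a double bond to O8. What do you have on the right? A molecule with no formal charges and a five-membered ring of two carbons, two nitrogens and one oxygen. How do the atoms run round that ring? C1, N7, N5, C6, O8, and back to C1. Which bond is new? C1-O8 forms, and it closes the ring. Which bond is gone? You find none broken in the drawing. The other changes are changes of multiplicity, which you see when you write the ring with localised double bonds. C6-O8 drops to a single bond. N5-C6 rises to a double bond. C1-N7, triple on the left, stands as a double bond on the right. The energies are electronic, in the gas phase; by reaction energy is meant the difference between the reactant and the product, each at its lowest located minimum; the geometries come from B3LYP-D3(BJ)/def2-SVP and stay the same at both levels. For this step the calculation gives a reaction energy of -35.4 kcal/mol at M06-2X/def2-TZVP and of -38.7 kcal/mol at ωB97M-V/def2-TZVP, a shift of -3.3 kcal/mol. In this class, with 134 steps counted, the shift has its median at -3.3 kcal/mol; -3.6 kcal/mol to -3.1 kcal/mol holds eight of ten; this step is among those counted and lies inside that span. For a further step of this class, the class's rule gives its reaction energy at ωB97M-V/def2-TZVP as the one at M06-2X/def2-TZVP less 3.3 kcal/mol, usually to within 0.3 kcal/mol, as far as that span reaches from the median; what the margin covers is the shift's spread among the counted steps, not the error of either level. Worked on this step, -35.4 kcal/mol less 3.3 kcal/mol makes -38.7 kcal/mol: the value at ωB97M-V/def2-TZVP, to the tenth.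

How often such an estimate holds was counted on some computed cases of the class; for further cases it may hold less often.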